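`C[S:5][O:4][C@H:8](C)[C:1]#[C:9]c1ccc(C#N)cc1`

A: C8 carries a methyl group and is bound to O4, and O4 is bound to S5, which bears a second methyl group. C1 and C9 make up the triple bond next to C8, and C9 bears a para-cyanophenyl ring. The reaction as drawn is `C[S:5][O:4][C@H:8](C)[C:1]#[C:9]c1ccc(C#N)cc1>>C[S@@:5](=[O:4])[C:9](c1ccc(C#N)cc1)=[C:1]=[CH:8]C`.

B: Which bonds change?

A: C9-S5 forms and C8-O4 breaks. C1-C8 rises to a double bond, C1-C9 drops from a triple to a double bond and O4-S5 gains double-bond character. At the transition state the reacting atoms form a ring of five atoms. The step drawn here, read from left to right, is a [2,3]-sigmatropic rearrangement of a propargylic sulfenate to an allenyl sulfoxide.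

B: What would one expect for the barrier from the structures alone?

A: The forecaster reasoned that no charges would be created. It thought the methyl group on C8 would stabilise partial positive character there. The forecaster mistakenly expected the para-cyanophenyl group to make C9 more electrophilic, though such an acceptor ring makes the far carbon, C1, the electrophilic one. It argued that a weak sulfur-oxygen single bond and a soft sulfur should suit the step. The forecaster concluded that these effects would keep the barrier down.

B: And the overall energy?

A: The forecaster judged that the sulfoxide would be worth much more than the two single bonds to oxygen in the sulfenate. It expected the change from alkyne to allene to cost some of that back. It concluded that the reaction should be clearly downhill.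

B: How high is the climb, then?

A: Unless something else is named, barriers are counted from the minimum at the reactant end of the path and given in electronic energy, in the gas phase, at ωB97M-V/def2-TZVP//B3LYP-D3(BJ)/def2-SVP. The calculation gives a barrier of 21.1 kcal/mol at ωB97M-V/def2-TZVP//B3LYP-D3(BJ)/def2-SVP in the gas phase, in electronic energy, above the minimum at the reactant end of the path. The blind forecast of 17.0 kcal/mol for the barrier in electronic energy above the minimum at the reactant end of the path at ωB97M-V/def2-TZVP//B3LYP-D3(BJ)/def2-SVP in the gas phase was 4.1 kcal/mol too low.

B: Take the zero-point energy next.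

A: The step then stands at a barrier of 19.6 kcal/mol at ωB97M-V/def2-TZVP//B3LYP-D3(BJ)/def2-SVP in the gas phase, in electronic energy with zero-point energy, above the minimum at the reactant end of the path.

B: What is the enthalpy of activation?

A: It is the heat taken up at constant pressure in reaching the saddle point. In these terms the step has a barrier of 19.3 kcal/mol at ωB97M-V/def2-TZVP//B3LYP-D3(BJ)/def2-SVP in the gas phase, in enthalpy, above the minimum at the reactant end of the path.

B: Free energy?

A: The harmonic treatment yields a barrier of 21.0 kcal/mol at ωB97M-V/def2-TZVP//B3LYP-D3(BJ)/def2-SVP in the gas phase, in free energy (harmonic, 1 atm), above the minimum at the reactant end of the path. With the low modes after Grimme, the step has a barrier of 20.2 kcal/mol at ωB97M-V/def2-TZVP//B3LYP-D3(BJ)/def2-SVP in the gas phase, in free energy (low modes after Grimme, 1 atm), above the minimum at the reactant end of the path.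

B: And the other standard state?

A: The harmonic treatment there yields a barrier of 21.0 kcal/mol at ωB97M-V/def2-TZVP//B3LYP-D3(BJ)/def2-SVP in the gas phase, in free energy (harmonic, 1 M), above the minimum at the reactant end of the path. The low modes after Grimme give a barrier of 20.2 kcal/mol at ωB97M-V/def2-TZVP//B3LYP-D3(BJ)/def2-SVP in the gas phase, in free energy (low modes after Grimme, 1 M), above the minimum at the reactant end of the path.

B: Now keep the geometries and vary the level.

A: Keeping the structures of the saddle point and of the minima on both sides as B3LYP-D3(BJ)/def2-SVP gave them, the barrier in electronic energy above the minimum at the reactant end of the path in the gas phase is 19.8 kcal/mol at B3LYP-D3(BJ)/def2-SVP, 21.2 kcal/mol at B3LYP/6-31G(d), 23.3 kcal/mol at M06-2X/def2-TZVP, 26.0 kcal/mol at ωB97X-D/def2-SVP and 21.1 kcal/mol at ωB97M-V/def2-TZVP.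

B: Measured against the level of the geometries?

A: Going from B3LYP-D3(BJ)/def2-SVP to B3LYP/6-31G(d)//B3LYP-D3(BJ)/def2-SVP, in electronic energy in the gas phase, raises the barrier, counted from the minimum at the reactant end of the path, by 1.4 kcal/mol. Going from B3LYP-D3(BJ)/def2-SVP to M06-2X/def2-TZVP//B3LYP-D3(BJ)/def2-SVP, in electronic energy in the gas phase, raises the barrier, counted from the minimum at the reactant end of the path, by 3.5 kcal/mol. Going from B3LYP-D3(BJ)/def2-SVP to ωB97X-D/def2-SVP//B3LYP-D3(BJ)/def2-SVP, in electronic energy in the gas phase, raises the barrier, counted from the minimum at the reactant end of the path, by 6.2 kcal/mol.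

B: Where does the step lead?

A: The step has a 7.7 kcal/mol reaction energy at B3LYP-D3(BJ)/def2-SVP in the gas phase, in electronic energy, between the minima at the two ends of the path. The step also shows a -1.2 kcal/mol reaction energy at ωB97M-V/def2-TZVP//B3LYP-D3(BJ)/def2-SVP in the gas phase, in electronic energy, between the minima at the two ends of the path. The blind forecast of -16.0 kcal/mol for the reaction energy in electronic energy between the minima at the two ends of the path at ωB97M-V/def2-TZVP//B3LYP-D3(BJ)/def2-SVP in the gas phase was 14.8 kcal/mol too low.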